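`C[N-:5][N+:4]#[C:2]C(F)(F)F.CO[C@H](C)[CH:7]=[O:9]`

What happens to the atoms of this nitrile imine and this carbonyl group when they react, and which bonds change?

The ring in which the bonds change has five atoms: C2, N4 and N5 from one molecule, C7 and O9 from the other. Drawn with those labels, the step is `C[N-:5][N+:4]#[C:2]C(F)(F)F.CO[C@H](C)[CH:7]=[O:9]>>CO[C@H](C)[C@H:7]1[N:5](C)[N:4]=[C:2](C(F)(F)F)[O:9]1`. As drawn, from left to right, this step is a 1,3-dipolar cycloaddition of a nitrile imine to a carbonyl group.

Let us take the left side one molecule at a time. The nitrile imine, `C[N-:5][N+:4]#[C:2]C(F)(F)F`, offers a chain of three reacting atoms, C2, N4 and N5. C2 and N4 share a triple bond, N4 carries a formal positive charge, and N5 carries a formal negative charge. A trifluoromethyl group stands on C2, and a methyl group stands on N5. The second molecule, `CO[C@H](C)[CH:7]=[O:9]`, has its double bond between C7 and O9. Next to C7 stands a stereocentre bearing a methoxy group.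

The right side holds one molecule, `CO[C@H](C)[C@@H:7]1[O:9][C:2](C(F)(F)F)=[N:4][N:5]1C`, with no formal charges. Two bonds are new in it: C2-O9 forms, and N5-C7 forms. As drawn, no bond is gone altogether. C2-N4, triple in the nitrile imine, is a double bond in the product, and O9-C7 drops to a single bond. C7 is now a stereocentre too, drawn with one defined configuration.

Each reaction energy is the difference between the separate, relaxed molecules of the two sides: what the product side has, less what the reactant side has; geometries, harmonic frequencies and energies are all computed at B3LYP-D3(BJ)/def2-SVP in the gas phase; throughout this class two molecules become one. This step has an electronic reaction energy of -57.0 kcal/mol; with zero-point energy it stands at -52.2 kcal/mol: a correction of +4.8 kcal/mol. The correction is a change in zero-point energy, the energy that every vibration keeps even at absolute zero: where two molecules join, part of their translation and rotation turns into new vibrations, which add to the product side's zero-point energy. Class aside, over 22,029 computed steps in which two molecules become one, none larger than 28 non-hydrogen atoms, +4.5 kcal/mol is the median correction, and from +3.4 kcal/mol to +5.6 kcal/mol lie four in five; for a similar step of a class not counted here: add 4.5 kcal/mol to its electronic reaction energy; margin 1.1 kcal/mol. That count is mostly of cycloadditions, though, and a whole class of any kind can lie outside its margin. In this class by itself 67 steps are counted: a median correction of +5.2 kcal/mol, with four in five from +4.2 kcal/mol to +6.3 kcal/mol; the step told here stands inside that range. For a further step of the class: add 5.2 kcal/mol to its electronic reaction energy to obtain the one with zero-point energy; margin 1.1 kcal/mol, that range's farthest reach from its median; what the margin covers is the correction's spread, not the error of a reaction energy. On this step, by the count of molecules alone, -57.0 kcal/mol plus 4.5 kcal/mol gives -52.5 kcal/mol, 0.3 kcal/mol from the computed -52.2 kcal/mol: inside the count's margin of 1.1 kcal/mol. The class's rule, worked likewise: -57.0 kcal/mol plus 5.2 kcal/mol gives -51.8 kcal/mol, 0.4 kcal/mol from the computed -52.2 kcal/mol, inside the class's margin of 1.1 kcal/mol; of the two the rule by the count of molecules lands nearer.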